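The bonds that have to be made and broken can be read from the labelled reaction: `CO[C:5]1=[C:1]([N+](=O)[O-])[C@H:9]2CC[C@@H:2]1[C:6]2=[O:3]>>CO[C:5]1=[CH:2]CC[CH:9]=[C:1]1[N+](=O)[O-].[C-:6]#[O+:3]`. The step drawn here, read from left to right, is a cheletropic loss of carbon monoxide from a cyclic ketone to a diene.

The starting molecule is a bridged bicyclic ketone. Its six-membered carbon ring runs through C1, C5, C2, two methylene carbons and C9, and a one-carbon bridge, C6, spans C9 and C2. C6 carries O3 as a ketone carbonyl. C1 and C5 share the ring's double bond. C1 bears a nitro group, drawn with a positive nitrogen and one negative oxygen, and C5 bears a methoxy group. C9 and C2 are the bridgehead carbons, each with one hydrogen, and each is bonded to one alkene carbon: C9 to C1 and C2 to C5. Both are drawn as stereocentres.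

Two bonds break: C9-C6 breaks and C2-C6 breaks. Both belong to the bridge carbon, which leaves the ring with O3 as its sole partner. No bond forms between atoms that were separate, and the other changes are changes of order. C6-O3 rises to a triple bond. C9-C1 rises to a double bond and C5-C2 rises to a double bond, while C1-C5 drops to a single bond. What is new in the ring left behind is the diene: C9 and C2 are now alkene carbons with one hydrogen each and are no longer stereocentres, and the nitro and methoxy groups sit on its two inner carbons.

The geometries come from B3LYP-D3(BJ)/def2-SVP; the barriers, electronic energies in the gas phase, count from the reactant at its lowest located minimum. This step's barrier is 35.9 kcal/mol at M06-2X/def2-TZVP and 38.5 kcal/mol at ωB97M-V/def2-TZVP: it moves by +2.6 kcal/mol. Eight of ten of the 378 steps of its class computed alike show a move between +2.0 kcal/mol and +2.7 kcal/mol, with a median of +2.4 kcal/mol: this step lies inside that span. Add the class's median to a barrier at M06-2X/def2-TZVP: in eight of ten or more of these steps the sum lay within 0.4 kcal/mol of the barrier at ωB97M-V/def2-TZVP; on a next step of the class allow for as much. Tried on this step: 38.3 kcal/mol expected, 38.5 kcal/mol found at ωB97M-V/def2-TZVP: off by 0.2 kcal/mol, inside the allowance.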